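Bonds to account for in `CC[C:3](CC)([CH2:5]C(F)F)[S@@:2](C)=[O:6]>>CC[C:3](CC)=[CH:5]C(F)F.C[S:2][OH:6]`: H5-O6 forms, while H5-C5 and C3-S2 break. The step drawn here, read from left to right, is a sulfoxide syn elimination. The reactant is a single molecule, a sulfoxide. S2 carries a methyl group, a double bond to O6 and the bond to C3, and its configuration is marked in the drawing. C3 has no hydrogen on it and carries two ethyl groups besides S2 and C5. C5 is a methylene carbon bearing a difluoromethyl group, and H5 is one of its two hydrogens. The product side holds two molecules. One is the alkene `CC[C:3](=[CH:5]C(F)F)CC`, in which C5-C3 rises to a double bond and C5 has one hydrogen. Every carbon of the reactant except the methyl carbon on sulfur stands in this alkene, along with both fluorines. The other is `C[S:2][OH:6]`, methanesulfenic acid, with the former H5 on O6 through the new bond. Its sulfur and oxygen are joined by a single bond, where the sulfoxide has them doubly bonded. S2 has no bond to C3 here, and this molecule has no configuration marked at sulfur. For both reaction energies the reactant side's energy is taken off the product side's: a difference between the separate, relaxed molecules of the two sides; the level is B3LYP-D3(BJ)/def2-SVP in the gas phase, for geometries and harmonic frequencies too; the class is one in which one molecule becomes two. A correction of -2.9 kcal/mol leads from this step's reaction energy of 12.6 kcal/mol in electronic energy to 9.7 kcal/mol with zero-point energy. The correction is a change in zero-point energy, the energy that every vibration keeps even at absolute zero: where one molecule splits, some of its vibrations turn into translation and rotation of the two parts, which takes from the product side's zero-point energy. Across all classes, over 8,900 computed steps in which one molecule becomes two (none larger than 27 non-hydrogen atoms), the corrections have -3.7 kcal/mol as their median, and four in five of them lie from -5.0 kcal/mol to -2.4 kcal/mol; so the rule by the count of molecules reads, for a step of no known class: its electronic reaction energy less 3.7 kcal/mol, with 1.3 kcal/mol as the margin. Counting this class alone, 127 steps give a median correction of -2.9 kcal/mol, four in five between -3.2 kcal/mol and -2.5 kcal/mol; the step told here stands inside that range. With the class known, take 2.9 kcal/mol off a further step's electronic reaction energy to get the one with zero-point energy, with a margin of 0.4 kcal/mol, and at least four in five of the counted corrections lie that near the median; neither margin says how accurate a reaction energy is at this level: each measures the spread of the correction. On this step, by the count of molecules alone, 12.6 kcal/mol less 3.7 kcal/mol gives 8.9 kcal/mol, which lies 0.8 kcal/mol from the computed 9.7 kcal/mol: inside the count's margin of 1.3 kcal/mol. The class's rule on this step: 12.6 kcal/mol less 2.9 kcal/mol gives 9.7 kcal/mol, which is the computed value to the tenth; of the two the class's rule lands nearer.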